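A: The forecaster could see the two drawn structures, `C/[N:4]=[C:9](/C)[CH:6](N)[N:2](C)N` and `C[N:4]1[C:9](C)([N:2](C)N)[CH:6]1N`, the list of bonds that change, and the method and medium. It could see no energy, no length and no bond order.

B: What do the drawings alone say?

A: N4 is the imine nitrogen and C9 the imine carbon. C6 is the neighbouring carbon, which bears an amino group and the hydrazino nitrogen N2. In the product N2 stands on C9, and N4, C9 and C6 make a three-membered ring. N2-C9 forms, C6-N4 forms and C6-N2 breaks. C9-N4 drops to a single bond.

B: How did the forecaster get from there to a barrier?

A: The forecaster pictured N2 bridging C6 and C9 while the small ring closes. The forecaster reasoned that the imine double bond would be given up with nothing comparable in return. It reasoned that reorganising three bonds through a bridged nitrogen should be geometrically demanding. From these points it expected a high barrier.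

B: And the geometry of the saddle point?

A: The forecaster argued that a product of this kind should lie above the reactant, so the transition state should look like the product and be late. It expected C6-N4 to be fairly advanced, and it expected N2-C9 to be the longer of the two new bonds.

B: Then to the calculation. Geometry ahead of energy?

A: Yes. At the saddle point the reacting atoms form a ring of four atoms. The migrating nitrogen comes out with N2-C9 measuring 1.65 Å at the transition state, against N2-C9 measuring 1.46 Å at the product end of the path. The blind forecast of 2.15 Å for N2-C9 at the transition state was 0.50 Å too long.

B: What about the ring closure?

A: The optimised structure has C6-N4 measuring 2.42 Å, set against C6-N4 measuring 1.45 Å at the product end of the path. On that contact, the blind forecast of 1.90 Å for C6-N4 at the transition state was 0.52 Å too short.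

B: And the bond that is given up?

A: The calculation finds C6-N2 measuring 1.49 Å at the reactant end of the path and then C6-N2 measuring 2.15 Å at the transition state.

B: How far have the bonds come in terms of bond order?

A: A convention is needed for that: bond orders are Wiberg bond orders in the IAO basis and charges are IAO charges, at B3LYP-D3(BJ)/def2-SVP. By that count N2-C9 has covered 67% of the way to its product bond order at the transition state, and C6-N4 has covered 13% of the way to its product bond order. For the departing bond, C6-N2 has covered 72% of the way to its product bond order.

B: So where on the path does the saddle point stand?

A: The three forming and breaking bonds have made 51% of their change in bond order on average. As for its position, the blind forecast that the transition state would be late does not hold: the transition state is central.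

B: How high is it?

A: The convention for energies: the level is ωB97M-V/def2-TZVP//B3LYP-D3(BJ)/def2-SVP in the gas phase and the energies are given in electronic energy, unless something else is named; a barrier is counted from the minimum at the reactant end of the path. The two ends of the path are separated by a 16.9 kcal/mol reaction energy in electronic energy between the minima at the two ends of the path at ωB97M-V/def2-TZVP//B3LYP-D3(BJ)/def2-SVP in the gas phase. The climb to the saddle point is a barrier in electronic energy above the minimum at the reactant end of the path at ωB97M-V/def2-TZVP//B3LYP-D3(BJ)/def2-SVP in the gas phase that comes to 69.2 kcal/mol.

B: And the verdict on that?

A: The blind forecast of 42.0 kcal/mol for the barrier in electronic energy above the minimum at the reactant end of the path at ωB97M-V/def2-TZVP//B3LYP-D3(BJ)/def2-SVP in the gas phase was 27.2 kcal/mol too low.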